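How high is the barrier for `C[C@@H:2]1[CH:1]=[C:8](Cl)[O:6]1>>C/[CH:2]=[CH:1]/[C:8](Cl)=[O:6]`, and how much does that number depend on the level of theory?

Let us begin with the bonds, reading them off the drawing. O6-C2 breaks, and that is the one bond lost. C1-C2 rises to a double bond, O6-C8 rises to a double bond, and C8-C1 drops to a single bond. The reactant is a four-membered ring of C2, C1, C8 and O6, with the methyl group on C2 and the chlorine on C8. The product is an open chain with those two groups at its two ends. As drawn, from left to right, this step is a four-electron ring opening of a 2H-oxete.

So three questions are open. How high does the saddle point between these two structures stand? How much does that height differ from one level of theory to another? And how much energy separates the two sides of the step at each level?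

The saddle point and the minima on both sides were optimised at B3LYP-D3(BJ)/def2-SVP, and every other level is a single point on those structures. One convention comes before any energy: barriers are counted from the reactant at its lowest located minimum; unless something else is named they are given in electronic energy, in the gas phase, at B3LYP-D3(BJ)/def2-SVP.

Take the shifts before the barriers themselves, one level after another. Beginning with the name that opens with the same letters, going from B3LYP-D3(BJ)/def2-SVP to B3LYP/6-31G(d)//B3LYP-D3(BJ)/def2-SVP, in electronic energy in the gas phase, moves the barrier, counted from the reactant at its lowest located minimum, by 0.3 kcal/mol, which counts as about the same. Turning to the next name, going from B3LYP-D3(BJ)/def2-SVP to M06-2X/def2-TZVP//B3LYP-D3(BJ)/def2-SVP, in electronic energy in the gas phase, raises the barrier, counted from the reactant at its lowest located minimum, by 5.8 kcal/mol. Two names with a common stem remain. For the first of them, going from B3LYP-D3(BJ)/def2-SVP to ωB97M-V/def2-TZVP//B3LYP-D3(BJ)/def2-SVP, in electronic energy in the gas phase, raises the barrier, counted from the reactant at its lowest located minimum, by 2.9 kcal/mol. For the second, going from B3LYP-D3(BJ)/def2-SVP to ωB97X-D/def2-TZVP//B3LYP-D3(BJ)/def2-SVP, in electronic energy in the gas phase, raises the barrier, counted from the reactant at its lowest located minimum, by 2.8 kcal/mol.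

Now the barriers themselves, in the same order of levels, starting from the geometry's own. The optimisation level itself yields a 19.4 kcal/mol barrier in electronic energy above the reactant at its lowest located minimum at B3LYP-D3(BJ)/def2-SVP in the gas phase. The calculation then has a 19.1 kcal/mol barrier in electronic energy above the reactant at its lowest located minimum at B3LYP/6-31G(d)//B3LYP-D3(BJ)/def2-SVP in the gas phase. Next in line stands a 25.2 kcal/mol barrier in electronic energy above the reactant at its lowest located minimum at M06-2X/def2-TZVP//B3LYP-D3(BJ)/def2-SVP in the gas phase. The first of the two names with the common stem carries a 22.3 kcal/mol barrier in electronic energy above the reactant at its lowest located minimum at ωB97M-V/def2-TZVP//B3LYP-D3(BJ)/def2-SVP in the gas phase. The second of them carries a 22.3 kcal/mol barrier in electronic energy above the reactant at its lowest located minimum at ωB97X-D/def2-TZVP//B3LYP-D3(BJ)/def2-SVP in the gas phase.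

That leaves the ring and the open chain themselves, taken in the same order. The optimisation level yields a reaction energy in electronic energy between the separate, relaxed molecules of the two sides at B3LYP-D3(BJ)/def2-SVP in the gas phase that comes to -39.1 kcal/mol. Its single-point neighbour in the list has a reaction energy in electronic energy between the separate, relaxed molecules of the two sides at B3LYP/6-31G(d)//B3LYP-D3(BJ)/def2-SVP in the gas phase that comes to -38.0 kcal/mol. Next in line stands a reaction energy in electronic energy between the separate, relaxed molecules of the two sides at M06-2X/def2-TZVP//B3LYP-D3(BJ)/def2-SVP in the gas phase that comes to -33.2 kcal/mol. The first name with the common stem carries a reaction energy in electronic energy between the separate, relaxed molecules of the two sides at ωB97M-V/def2-TZVP//B3LYP-D3(BJ)/def2-SVP in the gas phase that comes to -33.7 kcal/mol. The second carries a reaction energy in electronic energy between the separate, relaxed molecules of the two sides at ωB97X-D/def2-TZVP//B3LYP-D3(BJ)/def2-SVP in the gas phase that comes to -34.7 kcal/mol.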